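Start at the reactant end, with every bond still as drawn, and ask only what the drawing can tell. The reactant is `[H]/N=[C:8](\C(=C)N)[C:4]#[N:7]`. C8 is the imine carbon: it carries a double bond to an imine nitrogen that bears a hydrogen, a single bond to the vinyl carbon that holds the amino group, and a single bond to C4 of the cyano group. C4 is triply bonded to N7, and N7 has no other partner. The product is `[H]/N=[C:8](\C(=C)N)[N+:7]#[C-:4]`. Here the same two atoms are still triply bonded to each other, but the group is turned round: N7 is now attached to C8 and bears a formal positive charge, while C4 is terminal and bears a formal negative charge. The rest of the molecule is drawn the same on both sides.

So the list of changes is short. C8-C4 breaks. C8-N7 forms. C8, C4 and N7 are the only reacting atoms, and at the transition state they make a ring of three atoms.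

What does the drawing leave open? How high is the climb? Where on the path does the top lie? How far has each of the two bonds come at a given place on the way? Is there one stage or are there several? None of these can be read from the structures, so each needs a number, and each number needs its terms fixed beforehand.

On the terms for the energies: what follows is electronic energy at B3LYP-D3(BJ)/def2-SVP in the gas phase wherever nothing else is named, with each barrier counted from the minimum at the reactant end of the path. On the terms for the bonds: by bond order is meant the Wiberg bond order in the IAO basis, by charge the IAO charge.

Now walk along the path. The thing to watch is the triangle: the distance from C8 to N7, the distance from C8 to C4, and the bond order of each. On the way up, 26% into the stretch of the path in which the bonds change, the electronic energy at B3LYP-D3(BJ)/def2-SVP in the gas phase stands at 52.9 kcal/mol above the minimum at the reactant end of the path; C8-N7 is 1.95 Å long (bond order 0.23), C8-C4 is 1.62 Å long (0.76).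

Where is the top? According to the calculation, the transition state lies at 41% of the stretch of the path in which the bonds change. What kind of transition state is that, if one goes by the bonds? The verdict is that judged by how far the bond changes have come, the transition state is central.

How high is it? The path's own level has a 56.9 kcal/mol barrier in electronic energy above the minimum at the reactant end of the path at B3LYP-D3(BJ)/def2-SVP in the gas phase. A sceptic asks at once whether a second level on the same geometry gives another figure; the computed result is a 51.7 kcal/mol barrier in electronic energy above the minimum at the reactant end of the path at ωB97M-V/def2-TZVP//B3LYP-D3(BJ)/def2-SVP in the gas phase.

Next, each bond by itself. For the bond to carbon, C8-C4 is half changed at 43% of the stretch of the path in which the bonds change. For the bond to nitrogen, C8-N7 is half changed at 47% of that stretch.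

Does the path pause anywhere between the two ends? As for its form, the path has a single stage.

What remains is to look at the same triangle on the product side of the top, with the same two distances and the same two bond orders in view. There, 74% into the stretch of the path in which the bonds change, the electronic energy at B3LYP-D3(BJ)/def2-SVP in the gas phase stands at 43.0 kcal/mol above the minimum at the reactant end of the path; C8-N7 is 1.51 Å long (bond order 0.83), C8-C4 is 2.04 Å long (0.16).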